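On seeing `CC(C)(C)C(c1cc([c:8]([O-:6])nc1C(C)(C)C)C#N)=O.C[CH2:9][Br:5]>>c1(cc(C#N)[c:8](nc1C(C)(C)C)[O:6][CH2:9]C)C(C(C)(C)C)=O.[Br-:5]`, the forecaster pictured O6 approaching C9 opposite Br5. What happens here is a displacement of halide from an alkyl halide by an aryloxide.

What has to be known about the attacking oxygen? As drawn, O6 bears the negative charge and stands on C8. The ring holds one nitrogen and carries a cyano group and a ketone group. The forecaster reasoned that this anion was heavily stabilised. It thought its charge was spread into the ring nitrogen and the cyano group and to a lesser extent into the ketone. O6 should then be a much weaker donor than the oxygen of a simple phenoxide.

How high must the barrier be for such a donor? The forecaster argued that the spread charge would have to gather on oxygen again before moving to bromine. It concluded that the barrier should stand above that of a simple phenoxide.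

And what of the two bonds that form and break? The forecaster pictured a fairly central transition state that leaned slightly late. It expected C9-Br5 to be stretched and O6-C9 to be clearly longer than the final ether bond.

Each of these claims needs a number behind it, and each number needs a source. The source of both energies and geometries is OrbMol v2 (a neural network potential). The zero is the two partners' complex, in gas-phase electronic energy, if nothing else is said.

So how high does the barrier lie? The calculation gives a barrier of 18.1 kcal/mol. The blind guess of 23.0 kcal/mol for the barrier proved 4.9 kcal/mol too high. A single starting conformer lies behind the barrier.

The geometry of the attack comes next: which angle do O6, C9 and Br5 make? The computed structure shows an angle O6-C9-Br5 of 164° in the transition structure.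

Which way does charge go between the two partners, and how much bonding do the changing contacts carry? GFN2-xTB provided the Wiberg bond orders and the charges. The substrate has given up charge at the saddle point, and the bromoethane has taken up charge at the saddle point. The two drawn bonds carry a bond order of 0.33 for O6-C9 at the saddle point and a bond order of 0.49 for C9-Br5. The bond from the ring to the oxygen belongs here as well, with a bond order of 1.42 for C8-O6.

What remains to be asked is what the bare lengths say, one bond at a time. For the bond to bromine, the computed geometries have a C9-Br5 separation of 1.98 Å at the path's reactant end and C9-Br5 measuring 2.51 Å at the transition state. The guess of 2.42 Å for C9-Br5 was 0.09 Å too short.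

The bond to oxygen is the last to ask about. The computed structures give O6-C9 measuring 1.46 Å at the path's end and O6-C9 measuring 2.01 Å in the transition structure. The guess of 1.97 Å for O6-C9 ended up 0.04 Å too short. The potential was fitted to ωB97M-V with def2-TZVPD.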